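`COc1cc[n:6]cc1.N#C[CH2:8][Br:2]`

The bonds to settle are N6-C8, which has to be made, and C8-Br2, which has to be broken, in `COc1cc[n:6]cc1.N#C[CH2:8][Br:2]>>COc1cc[n+:6]([CH2:8]C#N)cc1.[Br-:2]`. As drawn, from left to right, this step is a Menshutkin-type alkylation of an azine at nitrogen by an alkyl halide. On the left stand two neutral molecules: a six-membered ring with a methoxy group on the carbon opposite N6, and a carbon C8 that carries a cyano group and the bromine Br2. On the right, N6 carries the cyanomethyl group and a formal positive charge, and the bromine has gone off as bromide with a formal negative charge.

A chemist planning this step asks one plain thing: how high is the barrier between these two ends? A second question comes straight behind it. Which number deserves that name: the bare electronic one, or one that carries vibrations, temperature and a standard state? And how far apart do those numbers lie?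

Start with the plainest number. What follows is electronic energy at ωB97M-V/def2-TZVP on geometries from B3LYP-D3(BJ)/ma-def2-SVP (with p functions on hydrogen) in a conductor-like polarizable continuum model of acetonitrile wherever nothing else is named, with each barrier counted from the separated molecules; the geometries were optimised in that medium too. On that basis the step faces a 16.1 kcal/mol barrier in electronic energy above the separated molecules at ωB97M-V/def2-TZVP//B3LYP-D3(BJ)/ma-def2-SVP (with p functions on hydrogen) in a conductor-like polarizable continuum model of acetonitrile. Everything below starts from this figure.

Next comes zero-point energy. With it, the step shows a 16.6 kcal/mol barrier in electronic energy with zero-point energy above the separated molecules at ωB97M-V/def2-TZVP//B3LYP-D3(BJ)/ma-def2-SVP (with p functions on hydrogen) in a conductor-like polarizable continuum model of acetonitrile. As a shift, going from electronic energy to electronic energy with zero-point energy at B3LYP-D3(BJ)/ma-def2-SVP (with p functions on hydrogen) in a conductor-like polarizable continuum model of acetonitrile moves the barrier, counted from the separated molecules, by 0.5 kcal/mol, which counts as about the same. Enthalpy is the next kind along. The step then shows a 16.9 kcal/mol barrier in enthalpy above the separated molecules at ωB97M-V/def2-TZVP//B3LYP-D3(BJ)/ma-def2-SVP (with p functions on hydrogen) in a conductor-like polarizable continuum model of acetonitrile. As a shift, going from electronic energy to enthalpy at B3LYP-D3(BJ)/ma-def2-SVP (with p functions on hydrogen) in a conductor-like polarizable continuum model of acetonitrile moves the barrier, counted from the separated molecules, by 0.8 kcal/mol, which counts as about the same.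

Now for the number a chemist planning a reaction asks for. The free energy of activation is the free-energy gap between the starting molecules and the saddle point, the quantity that governs how fast a step runs. For this saddle point the calculation arrives at a 27.4 kcal/mol barrier in free energy (harmonic, 1 atm) above the separated molecules at ωB97M-V/def2-TZVP//B3LYP-D3(BJ)/ma-def2-SVP (with p functions on hydrogen) in a conductor-like polarizable continuum model of acetonitrile. Counted as a shift, going from electronic energy to free energy (harmonic, 1 atm) at B3LYP-D3(BJ)/ma-def2-SVP (with p functions on hydrogen) in a conductor-like polarizable continuum model of acetonitrile raises the barrier, counted from the separated molecules, by 11.3 kcal/mol.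

The treatment of low modes is the next choice. With that choice made, the step shows a 28.9 kcal/mol barrier in free energy (low modes after Grimme, 1 atm) above the separated molecules at ωB97M-V/def2-TZVP//B3LYP-D3(BJ)/ma-def2-SVP (with p functions on hydrogen) in a conductor-like polarizable continuum model of acetonitrile. As a shift, going from electronic energy to free energy (low modes after Grimme, 1 atm) at B3LYP-D3(BJ)/ma-def2-SVP (with p functions on hydrogen) in a conductor-like polarizable continuum model of acetonitrile raises the barrier, counted from the separated molecules, by 12.8 kcal/mol.

The last setting is the standard state. The harmonic figure turns into a 25.5 kcal/mol barrier in free energy (harmonic, 1 M) above the separated molecules at ωB97M-V/def2-TZVP//B3LYP-D3(BJ)/ma-def2-SVP (with p functions on hydrogen) in a conductor-like polarizable continuum model of acetonitrile. The Grimme figure turns into a 27.0 kcal/mol barrier in free energy (low modes after Grimme, 1 M) above the separated molecules at ωB97M-V/def2-TZVP//B3LYP-D3(BJ)/ma-def2-SVP (with p functions on hydrogen) in a conductor-like polarizable continuum model of acetonitrile.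

That leaves the far end of the step, the two ions on the right. The calculation also has a reaction energy of -24.3 kcal/mol in electronic energy between the minima at the two ends of the path at B3LYP-D3(BJ)/ma-def2-SVP (with p functions on hydrogen) in a conductor-like polarizable continuum model of acetonitrile. The path closes with a reaction energy of -19.9 kcal/mol in electronic energy between the minima at the two ends of the path at ωB97M-V/def2-TZVP//B3LYP-D3(BJ)/ma-def2-SVP (with p functions on hydrogen) in a conductor-like polarizable continuum model of acetonitrile.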